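Notes to self on one step, forecast up front. The forecaster could see the structures, the bonds that change, the level and the medium, and it had no number of the calculation in front of it: no energy, no length, no bond order.

The step as drawn is `O=C1CC[N+:2](=[CH2:1])[N-:3]1.CO[CH:5]=[CH2:8]>>CO[C@@H:5]1[CH2:1][N:2]2CCC(=O)[N:3]2[CH2:8]1`. The step drawn here, read from left to right, is a 1,3-dipolar cycloaddition of an azomethine imine to an alkene. Partner A is `[CH2:1]=[N+:2]1CCC(=O)[N-:3]1`, which bears C1, N2 and N3, and partner B is `[CH2:8]=[CH:5]OC`, which bears C5 and C8.

Reading partner A off the drawing: C1 is a methylene end, double-bonded to the ring nitrogen N2, which bears the formal positive charge. N3 is bonded to N2 in the same ring, bears the formal negative charge and carries the carbonyl group. In partner B, C5 bears the methoxy group and C8 is the terminal methylene, with a double bond between them. Two bonds form, C1-C5 and N3-C8. In the product C1-N2 is a single bond and so is C5-C8. The methoxy carbon ends up bonded to the carbon end of partner A, and the terminal carbon ends up on the nitrogen that carries the carbonyl group.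

From these structures the forecaster reasoned that the methoxy group would push density toward C8 and make C5 the carbon best able to carry positive character. It reasoned that the carbonyl group would draw density out of N3. The forecaster argued that the natural pairing would join C8 to C1, and that the drawn path would connect the atoms the other way round. It concluded that neither forming bond could run far ahead without creating a poorly stabilised charge. Advancing C1-C5 alone would leave a primary cation at C8, and advancing N3-C8 alone would leave a carbanion at C5 next to the oxygen. The forecaster expected N3-C8 to be somewhat shorter than C1-C5 because bonds to nitrogen should form at shorter distances than carbon-carbon bonds. The forecaster thought the polarisation of the alkene would work against that of the dipole, and it expected the barrier to carry the cost of this mismatch. It expected the same mismatch to push the transition state toward a central geometry.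

Now the calculation. The saddle point has a single imaginary frequency of 468i cm-1, and along the path the bonds change in one stage. The optimised structure has C1-C5 at 2.09 Å at the transition state, set against C1-C5 at 1.54 Å at the product end of the path. The blind forecast of 2.22 Å for C1-C5 at the transition state came out 0.13 Å too long, which counts as a hit. On the nitrogen side the calculation has N3-C8 at 2.18 Å, set against N3-C8 at 1.44 Å at the product end of the path. The blind forecast of 2.10 Å for N3-C8 at the transition state came out 0.08 Å too short, which counts as a hit. The guess that N3-C8 would be shorter than C1-C5 did not hold, however: it is the longer of the two at the transition state.

Next, the electronic description of the saddle point. The charges are IAO charges and the bond orders are of Wiberg's kind, in the IAO basis, at B3LYP-D3(BJ)/def2-SVP. The two forming bonds carry a bond order of 0.45 for C1-C5 at the transition state and a bond order of 0.35 for N3-C8. The two bonds drawn double in the reactants carry a bond order of 1.31 for C1-N2 and a bond order of 1.42 for C5-C8. Counted as progress, C1-C5 stands at 46% of its change in bond order, and N3-C8 stands at 36% of its change in bond order. The two forming bonds have made 41% of their change in bond order on average, with a synchronicity of 0.88 at the transition state. C1-C5 makes up 64% of the stretching of the two forming bonds in the imaginary mode, and N3-C8 makes up 36% of the stretching of the two forming bonds in the imaginary mode. On the overall position along the path, the blind forecast that the transition state would be central holds: this is a central transition state. Charge passes between the molecules as well: partner A has taken up 0.05 e of charge at the transition state, and partner B has given up 0.05 e of charge at the transition state.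

Energies come next, and they need their reference: unless something else is named, barriers are counted from the complex of the two partners and given in electronic energy, in the gas phase, at ωB97M-V/def2-TZVP//B3LYP-D3(BJ)/def2-SVP. The transition state computed for this step is the exo one; the endo one lies lower in energy. Bending the two molecules into their saddle-point shapes has a price: the electronic distortion energy of partner B at B3LYP-D3(BJ)/def2-SVP in the gas phase, 11.7 kcal/mol, is smaller than that of partner A, 18.3 kcal/mol. Against that price stands an electronic interaction energy of -17.7 kcal/mol between the two distorted partners at the transition state at B3LYP-D3(BJ)/def2-SVP in the gas phase. Over the full step the calculation has a reaction energy that comes to -32.0 kcal/mol in electronic energy between the minima at the two ends of the path at ωB97M-V/def2-TZVP//B3LYP-D3(BJ)/def2-SVP in the gas phase.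

Then the height of the saddle point, the number all of this was leading to. With the saddle point and the minima on both sides kept as optimised at B3LYP-D3(BJ)/def2-SVP, the barrier in electronic energy above the complex of the two partners in the gas phase comes to 21.5 kcal/mol at B3LYP-D3(BJ)/def2-SVP, 20.4 kcal/mol at B3LYP-D3(BJ)/6-31G(d), 25.1 kcal/mol at M06-2X/def2-TZVP, 20.5 kcal/mol at PBE0-D3(BJ)/def2-TZVP and 24.0 kcal/mol at ωB97M-V/def2-TZVP. The blind forecast of 15.0 kcal/mol for the barrier in electronic energy above the complex of the two partners at ωB97M-V/def2-TZVP//B3LYP-D3(BJ)/def2-SVP in the gas phase came out 9.0 kcal/mol too low.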